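Start with the groups, as drawn: `C[N+:4](=[CH2:3])[N-:9]C(=O)C(F)(F)F.CC/[CH:1]=[CH:6]/C>>CC[C@@H:1]1[N:9](C(=O)C(F)(F)F)[N:4](C)[CH2:3][C@H:6]1C`. On the left, `C[N+:4](=[CH2:3])[N-:9]C(=O)C(F)(F)F` has a methyl group on N4, a methylene end at C3 and a trifluoroacetyl group on N9; its partner, `CC/[CH:1]=[CH:6]/C`, carries an ethyl group on C1 and a methyl group on C6, with one hydrogen on each of these two carbons and the two groups trans across the double bond. The step drawn here, read from left to right, is a 1,3-dipolar cycloaddition of an azomethine imine to an alkene.

N4 is the middle atom of the three-atom unit C3, N4, N9: it carries the formal plus charge and is doubly bonded to C3, while N9 carries the formal minus charge. Two new bonds form: C3-C6, which joins the methylene end to the carbon bearing the methyl group, and N9-C1, which joins the acylated nitrogen to the carbon bearing the ethyl group. C3-N4 drops to a single bond and C6-C1 drops to a single bond. The formal charges are gone in `CC[C@H:1]1[C@H:6](C)[CH2:3][N:4](C)[N:9]1C(=O)C(F)(F)F`, a five-membered ring of two nitrogens and three carbons, with N4 and N9 as neighbours. C1 and C6 are adjacent stereocentres there, each with a defined configuration as drawn. The transition state has the endo shape, with the methyl group on C6 as the reference group.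

Nothing was optimised in a solvent model: the gas-phase geometries are kept, and the energy in such a model is computed on them as they are; all barriers rest on electronic energies from B3LYP-D3(BJ)/def2-SVP; each barrier stands above the separated molecules. In the gas phase this step's barrier is 4.5 kcal/mol; in a conductor-like polarizable continuum model of toluene it is 5.9 kcal/mol: a change of +1.4 kcal/mol. Looking at all 222 counted steps of this class, the shifts centre on a median of +1.6 kcal/mol, with eight of ten inside +0.8 kcal/mol to +2.6 kcal/mol; this step, itself counted, lies within that span. For a further step that belongs to this class, the estimate of the barrier in the conductor-like model of toluene is the value in the gas phase plus 1.6 kcal/mol; the margin that goes with the estimate is 1.0 kcal/mol, the span's greatest distance from the median; the margin speaks of the shift alone and leaves open whether the continuum model is right; the margin of this class is larger than half of its median shift (1.0 kcal/mol against 1.6 kcal/mol): in eight of ten counted steps the barrier shifts the same way, by +0.8 kcal/mol at one end and +2.6 kcal/mol at the other. Taking this step as the case, 4.5 kcal/mol plus 1.6 kcal/mol is 6.1 kcal/mol, beside 5.9 kcal/mol computed in the conductor-like model of toluene, so that 0.2 kcal/mol lies between the two, inside the margin; with nothing added the gap would be 1.4 kcal/mol.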